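`CO[B:3](OC)[CH2:8]/[CH:7]=[CH:5]\C.FC(F)(F)[CH:9]=[O:6]`

Two methoxy groups sit on boron B3, a methyl group sits on the alkene carbon C5, and a trifluoromethyl group sits on the carbonyl carbon C9: `CO[B:3](OC)[CH2:8]/[CH:7]=[CH:5]\C.FC(F)(F)[CH:9]=[O:6]>>CO[B:3](OC)[O:6][C@H:9](C(F)(F)F)[C@@H:5](C)[CH:7]=[CH2:8]`. As drawn, from left to right, this step is an allylboration of an aldehyde. C5-C9 and B3-O6 are the new bonds and C8-B3 breaks. C7-C8 rises to a double bond, C5-C7 drops to a single bond and O6-C9 drops to a single bond. The reacting atoms form a ring of six atoms at the transition state, in the boat form.

The forecaster reasoned that the trifluoromethyl group would pull electron density from C9 and lower the barrier on balance. It reasoned that the two methoxy groups would temper the Lewis acidity of B3 and raise the cost of binding O6. The forecaster thought the methyl group on C5 would add some cost at the forming bond. The boat form was expected to add to the barrier as well. The forecaster argued that trading a carbon-boron bond and a carbon-oxygen pi bond for a carbon-carbon sigma bond and a strong boron-oxygen bond should be a downhill exchange.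

Turning to numbers, energies are given in electronic energy at ωB97M-V/def2-TZVP//B3LYP-D3(BJ)/def2-SVP in the gas phase, unless something else is named, and a barrier is counted from the separated molecules. For this boat saddle point the calculation gives a barrier of 7.3 kcal/mol in electronic energy above the separated molecules at ωB97M-V/def2-TZVP//B3LYP-D3(BJ)/def2-SVP in the gas phase. On the height of this climb, the blind forecast of 12.0 kcal/mol for the barrier in electronic energy above the separated molecules at ωB97M-V/def2-TZVP//B3LYP-D3(BJ)/def2-SVP in the gas phase was 4.7 kcal/mol too high.

A ladder of corrections starts from the bare number, and each rung keeps the same saddle point. Next in line is a barrier of 8.7 kcal/mol in electronic energy with zero-point energy above the separated molecules at ωB97M-V/def2-TZVP//B3LYP-D3(BJ)/def2-SVP in the gas phase. Going from electronic energy to electronic energy with zero-point energy at B3LYP-D3(BJ)/def2-SVP in the gas phase raises the barrier, counted from the separated molecules, by 1.5 kcal/mol. Then comes a barrier of 7.7 kcal/mol in enthalpy above the separated molecules at ωB97M-V/def2-TZVP//B3LYP-D3(BJ)/def2-SVP in the gas phase. Going from electronic energy to enthalpy at B3LYP-D3(BJ)/def2-SVP in the gas phase moves the barrier, counted from the separated molecules, by 0.4 kcal/mol, which counts as about the same. The ladder continues with a barrier of 24.2 kcal/mol in free energy (harmonic, 1 atm) above the separated molecules at ωB97M-V/def2-TZVP//B3LYP-D3(BJ)/def2-SVP in the gas phase. Going from electronic energy to free energy (harmonic, 1 atm) at B3LYP-D3(BJ)/def2-SVP in the gas phase raises the barrier, counted from the separated molecules, by 17.0 kcal/mol.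

In the treatment of low modes after Grimme, each vibration's entropy lies between that of a harmonic oscillator and that of a free rotor, the softer vibrations lying closer to the rotor, while zero-point energy and enthalpy stay harmonic. That treatment yields a barrier of 23.9 kcal/mol in free energy (low modes after Grimme, 1 atm) above the separated molecules at ωB97M-V/def2-TZVP//B3LYP-D3(BJ)/def2-SVP in the gas phase. Going from electronic energy to free energy (low modes after Grimme, 1 atm) at B3LYP-D3(BJ)/def2-SVP in the gas phase raises the barrier, counted from the separated molecules, by 16.6 kcal/mol. The final rung is the standard state, where the harmonic treatment arrives at a barrier of 22.3 kcal/mol in free energy (harmonic, 1 M) above the separated molecules at ωB97M-V/def2-TZVP//B3LYP-D3(BJ)/def2-SVP in the gas phase. With the low modes treated after Grimme, this rung stands at a barrier of 22.0 kcal/mol in free energy (low modes after Grimme, 1 M) above the separated molecules at ωB97M-V/def2-TZVP//B3LYP-D3(BJ)/def2-SVP in the gas phase.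

Where the path ends, the calculation finds a reaction energy of -45.9 kcal/mol in electronic energy between the minima at the two ends of the path at ωB97M-V/def2-TZVP//B3LYP-D3(BJ)/def2-SVP in the gas phase. The geometry's own functional supplies a reaction energy of -44.4 kcal/mol in electronic energy between the minima at the two ends of the path at B3LYP-D3(BJ)/def2-SVP in the gas phase. Another figure for where the step leads is a reaction energy of -52.8 kcal/mol in electronic energy between the separate, relaxed molecules of the two sides at ωB97M-V/def2-TZVP//B3LYP-D3(BJ)/def2-SVP in the gas phase. The blind forecast of -30.0 kcal/mol for the reaction energy in electronic energy between the separate, relaxed molecules of the two sides at ωB97M-V/def2-TZVP//B3LYP-D3(BJ)/def2-SVP in the gas phase was 22.8 kcal/mol too high.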